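Take the reaction as drawn, `C=CC[N:2]=[N+:3]=[N-:6].C/[CH:1]=[CH:8]/CO>>C=CC[N:2]1[N:3]=[N:6][C@H:8](CO)[C@H:1]1C`, and read off what sits on the reacting atoms. C1 carries a methyl group and C8 carries a hydroxymethyl group. N2 carries an allyl group, N3 is the middle atom of the azide, and N6 is its free end.

As drawn, from left to right, this step is a 1,3-dipolar cycloaddition of an azide to an alkene.

What must change? Two bonds form, N2-C1 and N6-C8, and the product holds a ring of five atoms. C1-C8 drops to a single bond, and N2-N3 drops to a single bond.

How hard should that be? The forecaster reasoned that neither the methyl group nor the hydroxymethyl group was strongly withdrawing or donating. It reasoned that no matched frontier-orbital interaction would lower the barrier. You would then expect a barrier typical of an azide adding to a plain internal alkene. And the energy of the whole step? The forecaster argued that the new ring would carry lone-pair repulsions among its three adjacent nitrogens. It expected a downhill step that would release less than an addition to an alkyne.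

Now for the climb itself. Here the level is ωB97M-V/def2-TZVP//B3LYP-D3(BJ)/def2-SVP in the gas phase, energies are told in electronic energy and a barrier is measured from the separated molecules, save where something else is named. The calculation gives a 19.0 kcal/mol barrier above the separated molecules, in electronic energy at ωB97M-V/def2-TZVP//B3LYP-D3(BJ)/def2-SVP in the gas phase. The blind forecast of 25.0 kcal/mol for the barrier in electronic energy above the separated molecules at ωB97M-V/def2-TZVP//B3LYP-D3(BJ)/def2-SVP in the gas phase proved 6.0 kcal/mol too high.

Next, walk through the kinds of energy. First you meet a 20.2 kcal/mol barrier above the separated molecules, in electronic energy with zero-point energy at ωB97M-V/def2-TZVP//B3LYP-D3(BJ)/def2-SVP in the gas phase. Then stands a 19.5 kcal/mol barrier above the separated molecules, in enthalpy at ωB97M-V/def2-TZVP//B3LYP-D3(BJ)/def2-SVP in the gas phase. The step to free energy brings a 33.2 kcal/mol barrier above the separated molecules, in free energy (harmonic, 1 atm) at ωB97M-V/def2-TZVP//B3LYP-D3(BJ)/def2-SVP in the gas phase.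

What about the soft vibrations? The treatment of low modes after Grimme gives each vibration an entropy between that of a harmonic oscillator and that of a free rotor, closer to the rotor the softer the vibration, while zero-point energy and enthalpy stay harmonic. That treatment yields a 33.7 kcal/mol barrier above the separated molecules, in free energy (low modes after Grimme, 1 atm) at ωB97M-V/def2-TZVP//B3LYP-D3(BJ)/def2-SVP in the gas phase. Switching the standard state gives a 31.3 kcal/mol barrier above the separated molecules, in free energy (harmonic, 1 M) at ωB97M-V/def2-TZVP//B3LYP-D3(BJ)/def2-SVP in the gas phase. The same switch on the Grimme treatment leaves a 31.8 kcal/mol barrier above the separated molecules, in free energy (low modes after Grimme, 1 M) at ωB97M-V/def2-TZVP//B3LYP-D3(BJ)/def2-SVP in the gas phase.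

From where do you count? A second starting point gives you a 23.8 kcal/mol barrier above the complex of the two partners, in electronic energy at ωB97M-V/def2-TZVP//B3LYP-D3(BJ)/def2-SVP in the gas phase. The same zero carries a 26.0 kcal/mol barrier above the complex of the two partners, in free energy (harmonic, 1 atm) at ωB97M-V/def2-TZVP//B3LYP-D3(BJ)/def2-SVP in the gas phase.

Where does the step lead? The path shows a reaction energy of -29.2 kcal/mol between the minima at the two ends of the path, in electronic energy at ωB97M-V/def2-TZVP//B3LYP-D3(BJ)/def2-SVP in the gas phase. You also have a reaction energy of -23.5 kcal/mol between the minima at the two ends of the path, in electronic energy at B3LYP-D3(BJ)/def2-SVP in the gas phase. The step has a reaction energy of -34.9 kcal/mol between the separate, relaxed molecules of the two sides, in electronic energy at ωB97M-V/def2-TZVP//B3LYP-D3(BJ)/def2-SVP in the gas phase. The blind forecast of -21.0 kcal/mol for the reaction energy in electronic energy between the separate, relaxed molecules of the two sides at ωB97M-V/def2-TZVP//B3LYP-D3(BJ)/def2-SVP in the gas phase proved 13.9 kcal/mol too high.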